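The groups on the reacting atoms can be read off the drawing: `CCCC(C)(C)[C:7]#[CH:2].C[S:8][OH:1]>>CCCC(C)(C)/[CH:7]=[CH:2]/[S@:8](C)=[O:1]`. As drawn, from left to right, this step is a syn addition of a sulfenic acid to an alkyne over five centres, giving the vinyl sulfoxide.

What sits at the two alkyne carbons of `[CH:2]#[C:7]C(C)(C)CCC`? C2 stands at the end of the triple bond and carries one hydrogen. C7 carries a carbon that bears two methyl groups and a propyl chain.

What is the second molecule? It is the sulfenic acid `C[S:8][OH:1]`. Its S8 carries a methyl group and a single bond to O1, and O1 carries H1.

What is the product? The right side holds one molecule, the vinyl sulfoxide `CCCC(C)(C)/[CH:7]=[CH:2]/[S@:8](C)=[O:1]`. C7 and C2 are joined there by a double bond, and S8 stands on C2. Across that double bond, the drawing places S8 and the carbon with the two methyl groups on opposite sides, so H1 and S8 share one side. S8 carries the methyl group and a double bond to O1, and it is drawn with one definite configuration.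

Which bonds are new, and which are gone? Two bonds form, C7-H1 and C2-S8. One bond breaks, O1-H1, as H1 passes from O1 to C7.

One set of geometries, optimised at B3LYP-D3(BJ)/def2-SVP, serves both levels; the energies are electronic, in the gas phase; each reaction energy is taken between the separate, relaxed molecules of the two sides. This step's reaction energy is -19.4 kcal/mol at B3LYP/def2-SVP and -26.0 kcal/mol at B3LYP-D3(BJ)/def2-SVP: the reaction energy shifts by -6.6 kcal/mol. Among the 289 steps counted for this class, the shift has a median of -7.2 kcal/mol, eight of ten from -9.7 kcal/mol to -5.6 kcal/mol; this step is among those counted and lies inside that span. For a further step in this class, take 7.2 kcal/mol off the value at B3LYP/def2-SVP, and the result estimates its reaction energy at B3LYP-D3(BJ)/def2-SVP; the margin is 2.5 kcal/mol, as far as that span reaches from the median; the margin is on the shift between the two levels alone, not on how accurate either level is. Applied to this step, the rule turns -19.4 kcal/mol into -26.6 kcal/mol (less 7.2 kcal/mol); at B3LYP-D3(BJ)/def2-SVP the calculation gives -26.0 kcal/mol; 0.6 kcal/mol apart, inside the margin.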